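Bonds to make and break in `C[S@:4](=[O:8])[CH2:5][CH2:2]C(=O)c1ccccc1>>C[S:4][OH:8].O=C(c1ccccc1)[CH:2]=[CH2:5]`: H2-O8 forms, H2-C2 and C5-S4 break. As drawn, from left to right, this step is a sulfoxide syn elimination.

Left side, a single molecule, `C[S@:4](=[O:8])[CH2:5][CH2:2]C(=O)c1ccccc1`: a phenyl ketone with a two-carbon chain running from the carbonyl carbon to a methyl sulfoxide sulfur, S4. The chain carbons are the reacting ones. C2 is the carbon next to the carbonyl group, and H2 is one of its two hydrogens. C5 is the methylene carbon bonded to S4. O8 is the sulfoxide oxygen, drawn doubly bonded to S4 on this side. S4 is also drawn with a defined configuration here.

Right side, two molecules. The first is `C[S:4][OH:8]`, methanesulfenic acid: S4 has lost C5, O8 is now singly bonded to S4, and O8 carries the former H2. S4 has no stereo mark on this side. The second is `[CH2:5]=[CH:2]C(=O)c1ccccc1`, phenyl vinyl ketone. C2 and C5 are joined by a single bond on the left, and C2-C5 rises to a double bond on the right. C5 is now the terminal methylene carbon of the vinyl group, and C2 is the vinyl carbon bearing the benzoyl group, with one hydrogen left on it. H2 has moved from carbon C2 to oxygen O8.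

Throughout this class one molecule becomes two; the level is B3LYP-D3(BJ)/def2-SVP in the gas phase, for geometries and harmonic frequencies too; each reaction energy is the difference between the separate, relaxed molecules of the two sides: what the product side has, less what the reactant side has. The correction of this step is -2.5 kcal/mol: its reaction energy is 13.9 kcal/mol in electronic energy and 11.4 kcal/mol with zero-point energy. Every vibration keeps some energy even at absolute zero, its zero-point energy; one molecule ends as two, so some vibrations have turned into free motion, and the product side holds less zero-point energy. Across all classes, over 8,144 computed steps in which one molecule becomes two (none larger than 24 non-hydrogen atoms), the median correction is -3.8 kcal/mol, four in five from -5.0 kcal/mol to -2.4 kcal/mol; a step of an unknown class can go by this: take 3.8 kcal/mol off its electronic reaction energy, give or take 1.4 kcal/mol. The 93 steps counted for this class have their median correction at -2.9 kcal/mol, and four in five of the corrections lie between -3.2 kcal/mol and -2.5 kcal/mol; the step told here stands at the upper end of that range. On a further step of the class the estimate of the reaction energy with zero-point energy is its electronic reaction energy less 2.9 kcal/mol, give or take 0.4 kcal/mol, that range's farthest reach from its median; neither margin says how accurate a reaction energy is at this level: each measures the spread of the correction. On this step the coarser rule gives 10.1 kcal/mol against 11.4 kcal/mol computed: 1.3 kcal/mol apart, inside the coarser rule's margin of 1.4 kcal/mol. By the class's median, 13.9 kcal/mol less 2.9 kcal/mol, the estimate for this step is 11.0 kcal/mol: a gap of 0.4 kcal/mol to the computed 11.4 kcal/mol, inside the class's margin of 0.4 kcal/mol; of the two the class's rule lands nearer. The def2-SVP basis is too small for the bonds of oxidised sulfur. On the same geometries the more reliable ωB97M-V/def2-TZVP gives this step an electronic reaction energy of +21.0 kcal/mol.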